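Look at the drawing with me, and take the groups around the ring as your starting point: `C[C:7]1=[CH:8][S:6][C@H:2]1c1ccc([N+](=O)[O-])cc1>>C/[C:7]([CH:8]=[S:6])=[CH:2]\c1ccc([N+](=O)[O-])cc1`. The step drawn here, read from left to right, is a four-electron ring opening of a 2H-thiete. What sits on each ring atom? C2 carries one hydrogen and a phenyl ring with a nitro group para to C2, and C2 is the stereocentre of the drawing. Next to it, C7 carries a methyl group, C8 carries one hydrogen, and S6 carries nothing beyond its two ring bonds. What is the molecule on the left, then? It is a four-membered ring of S6, C2, C7 and C8, with its one ring double bond between C7 and C8. And the molecule on the right? It is an open-chain thioaldehyde: S6 and C8 make up the thioaldehyde group, which hangs on C7, and C7 is doubly bonded to C2. You can read from the drawing that the methyl group and the nitrophenyl group stand on the same side of that carbon-carbon double bond. Does any new pair of atoms become bonded? No: every bonded pair on the right is already bonded on the left. What changes, then? S6-C2 breaks, and the ring opens there. S6-C8 rises to a double bond, C7-C2 rises to a double bond, and C8-C7 drops to a single bond. Both levels are run on one set of geometries, from B3LYP-D3(BJ)/def2-SVP; by reaction energy is meant the difference between the reactant and the product, each at its lowest located minimum; all energies are electronic energies in the gas phase. This step's reaction energy reads -4.2 kcal/mol at M06-2X/def2-TZVP and -2.1 kcal/mol at ωB97M-V/def2-TZVP; that is a shift of +2.1 kcal/mol. Over 106 counted steps of this class, the shift has its median at +1.4 kcal/mol; +0.6 kcal/mol to +2.1 kcal/mol holds eight of ten; among those counted, this step lies at the upper end of that span. As to a further step of the class, the class's rule gives that step's reaction energy at ωB97M-V/def2-TZVP as the one at M06-2X/def2-TZVP plus 1.4 kcal/mol, usually to within 0.8 kcal/mol (how far that span reaches from its median); the margin is on the shift between the two levels alone, not on how accurate either level is; a margin of more than half the median (0.8 kcal/mol on 1.4 kcal/mol) leaves the sign of the shift settled in eight cases of ten and its size open between +0.6 kcal/mol and +2.1 kcal/mol: what carries over is which way, not how far. Worked on this step, -4.2 kcal/mol plus 1.4 kcal/mol makes -2.8 kcal/mol; the value computed at ωB97M-V/def2-TZVP is -2.1 kcal/mol; the difference, 0.7 kcal/mol, is inside the margin; without the median shift the two values lie 2.1 kcal/mol apart.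

How often such an estimate holds was counted on some computed cases of the class; for further cases it may hold less often.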